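`CC1(C2OCCO2)C[C:1](=[O+:7][O-:6])C1`

Two methylene groups flank the reacting carbon C1, and C1 carries the oxygens O7 and O6: `CC1(C2OCCO2)C[C:1](=[O+:7][O-:6])C1>>CC1(C2OCCO2)C[C:1]2(C1)[O:7][O:6]2`.

The step drawn here, read from left to right, is a closure of a carbonyl oxide to a dioxirane.

The reactant `CC1(C2OCCO2)C[C:1](=[O+:7][O-:6])C1` is built on a four-membered carbon ring. C1 is one corner of that ring, and the carbonyl oxide stands on it: C1 is drawn double-bonded to O7, O7 carries the formal positive charge, and O7 is singly bonded to the end oxygen O6, which carries the formal negative charge. O6 has no other bond as drawn. The ring carbon opposite C1 bears a methyl group and a dioxolane, a five-membered cyclic acetal joined through the carbon that lies between its two oxygens. The carbonyl oxide is the only part of the molecule with formal charges.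

The product `CC1(C2OCCO2)C[C:1]2(C1)[O:7][O:6]2` is a neutral molecule with no formal charges anywhere. The one new bond is C1-O6, and it closes a ring of one carbon and two oxygens. C1-O7 drops to a single bond, and no bond is lost outright. C1 now has four single bonds and is a spiro carbon, shared by two rings.

Geometries, harmonic frequencies and energies are all computed at B3LYP-D3(BJ)/def2-SVP in the gas phase; both reaction energies are taken between the reactant and the product, each at its lowest located minimum, the reactant side's energy being taken off the product side's; the class is one in which one molecule becomes another; free energies are for ideal gases at 298.15 K, each species at 1 atm; the entropy term of a correction is minus that temperature times the change of entropy, so a loss of entropy gives it a plus sign. The electronic reaction energy of this step, -21.6 kcal/mol, becomes -20.3 kcal/mol in free energy: the correction amounts to +1.3 kcal/mol. +0.9 kcal/mol is the entropy term by itself: with the count of molecules unchanged, translation carries over and rotation nearly so; zero-point energy and thermal enthalpy account for the other +0.4 kcal/mol of the correction. For the 17,607 computed steps of whatever class in which one molecule becomes another, the largest with 26 non-hydrogen atoms, the corrections have +0.1 kcal/mol as their median, and four in five of them lie from -1.6 kcal/mol to +3.1 kcal/mol; where no class is known, the rule by the count of molecules adds nothing to the electronic reaction energy; keep a margin of 3.0 kcal/mol. Within the class, over 32 counted steps, the correction has its median at +1.1 kcal/mol; +0.3 kcal/mol to +1.6 kcal/mol holds four of five; this step lies inside that range. To estimate the reaction energy in free energy of a further step of this class, add 1.1 kcal/mol to its electronic reaction energy and allow a margin of 0.8 kcal/mol (how far that range reaches from its median: at least four in five of the counted steps stay within that margin); neither margin says how accurate a reaction energy is at this level: each measures the spread of the correction; the class's margin, 0.8 kcal/mol, is more than half of its median correction's 1.1 kcal/mol: the class's rule tells the sign of the correction rather than its size. This step by the count of molecules: -21.6 kcal/mol unchanged, against -20.3 kcal/mol from the calculation, a gap of 1.3 kcal/mol, inside the count's margin of 3.0 kcal/mol. With the class known, -21.6 kcal/mol plus 1.1 kcal/mol comes to -20.5 kcal/mol, which leaves 0.2 kcal/mol to the computed -20.3 kcal/mol, inside the class's margin of 0.8 kcal/mol; the nearer estimate is the class's.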